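I begin with the ring in which the bonds change, and to find it I write out the reaction as drawn: `CO[c:8]1o[cH:1][cH:7][cH:3]1.FC(F)[CH:4]=[O:5]>>CO[C@:8]12O[C@H:1]([CH:7]=[CH:3]1)[O:5][C@@H:4]2C(F)F`. At the saddle point the reacting atoms form a ring of six atoms: C8, C3, C7, C1, O5 and C4. One reactant, `CO[c:8]1[cH:3][cH:7][cH:1]o1`, is a five-membered ring with one oxygen, and C8 carries the methoxy group. The other, `[O:5]=[CH:4]C(F)F`, has the double bond C4-O5, and C4 carries the difluoromethyl group.

Two bonds form: C8-C4 and C1-O5. C4-O5 drops to a single bond. C8-C3 and C7-C1 drop to single bonds, and C3-C7 rises to a double bond. As drawn, from left to right, this step is a hetero-Diels-Alder reaction of a diene with a heterodienophile. The transition state is endo, with difluoromethyl as the reference group.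

I fix where the geometry comes from. In the calculation, the saddle point and the minima on both sides were optimised at B3LYP-D3(BJ)/def2-SVP. Every other level is a single point on those structures. So two questions are open. How high is the barrier of this one saddle point? By how much does the number differ from level to level?

I need a convention for the energies. Unless the sentence names something else, read every energy as electronic energy at B3LYP-D3(BJ)/def2-SVP in the gas phase and every barrier as measured from the separated molecules.

I take the shifts now, and I stay with the basis set of the geometry's own level. From B3LYP-D3(BJ)/def2-SVP to B3LYP/def2-SVP//B3LYP-D3(BJ)/def2-SVP the barrier, counted from the separated molecules, rises by 7.1 kcal/mol; both barriers are in electronic energy in the gas phase. Next on that basis set comes another functional. From B3LYP-D3(BJ)/def2-SVP to PBE0-D3(BJ)/def2-SVP//B3LYP-D3(BJ)/def2-SVP the barrier, counted from the separated molecules, falls by 3.2 kcal/mol; both barriers are in electronic energy in the gas phase. Now I return to B3LYP with the dispersion term and take another basis set. From B3LYP-D3(BJ)/def2-SVP to B3LYP-D3(BJ)/6-31G(d)//B3LYP-D3(BJ)/def2-SVP the barrier, counted from the separated molecules, falls by 1.6 kcal/mol; both barriers are in electronic energy in the gas phase. The last level has another functional and another basis set. From B3LYP-D3(BJ)/def2-SVP to ωB97X-D/6-311+G(d,p)//B3LYP-D3(BJ)/def2-SVP the barrier, counted from the separated molecules, rises by 4.0 kcal/mol; both barriers are in electronic energy in the gas phase.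

Now the barriers themselves, in that same order. I start from the reference point: the step faces a 14.9 kcal/mol barrier at B3LYP-D3(BJ)/def2-SVP in the gas phase, in electronic energy, above the separated molecules. Beside it I write a 22.0 kcal/mol barrier at B3LYP/def2-SVP//B3LYP-D3(BJ)/def2-SVP in the gas phase, in electronic energy, above the separated molecules. The next entry is an 11.7 kcal/mol barrier at PBE0-D3(BJ)/def2-SVP//B3LYP-D3(BJ)/def2-SVP in the gas phase, in electronic energy, above the separated molecules. Then I note a 13.3 kcal/mol barrier at B3LYP-D3(BJ)/6-31G(d)//B3LYP-D3(BJ)/def2-SVP in the gas phase, in electronic energy, above the separated molecules. The row closes with an 18.9 kcal/mol barrier at ωB97X-D/6-311+G(d,p)//B3LYP-D3(BJ)/def2-SVP in the gas phase, in electronic energy, above the separated molecules.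

One question remains: how do the two ends of the step lie against each other? I keep the same order of levels. I start with a reaction energy of -2.7 kcal/mol at B3LYP-D3(BJ)/def2-SVP in the gas phase, in electronic energy, between the separate, relaxed molecules of the two sides. Beside it stands a reaction energy of 4.1 kcal/mol at B3LYP/def2-SVP//B3LYP-D3(BJ)/def2-SVP in the gas phase, in electronic energy, between the separate, relaxed molecules of the two sides. Next comes a reaction energy of -10.3 kcal/mol at PBE0-D3(BJ)/def2-SVP//B3LYP-D3(BJ)/def2-SVP in the gas phase, in electronic energy, between the separate, relaxed molecules of the two sides. Then I note a reaction energy of -5.0 kcal/mol at B3LYP-D3(BJ)/6-31G(d)//B3LYP-D3(BJ)/def2-SVP in the gas phase, in electronic energy, between the separate, relaxed molecules of the two sides. The row closes with a reaction energy of -3.8 kcal/mol at ωB97X-D/6-311+G(d,p)//B3LYP-D3(BJ)/def2-SVP in the gas phase, in electronic energy, between the separate, relaxed molecules of the two sides.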